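Start from the drawings and ask what they settle: `COC(=O)C[C:8]#[C:6][CH2:5][O:7][C:4](C)=[CH2:9]>>COC(=O)C[C:8]([CH2:9][C:4](C)=[O:7])=[C:6]=[CH2:5]` and `C[C:4](=[CH2:9])[O:7][CH2:5][C:6]#[C:8]c1cccc(C#N)c1>>C[C:4]([CH2:9][C:8](c1cccc(C#N)c1)=[C:6]=[CH2:5])=[O:7]`. In both, C8 and C6 share a triple bond, C5 is the methylene on C6 and carries O7, and O7 sits on C4, whose double bond ends at the methylene C9. The one difference stands on C8: a (methoxycarbonyl)methyl group in one reaction, a 3-cyanophenyl group in the other. That group is attached directly to an atom that gains a bond, as C9-C8 forms. The bond O7-C5, which breaks, stands one atom away from C8, with C6 between C8 and C5. Around the ring, C4-O7 rises to a double bond, C5-C6 rises to a double bond, C9-C4 drops to a single bond and C6-C8 drops to a double bond. The reacting atoms form a ring of six atoms at the transition state.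

Four things have to be known. What does a change on C8 do to the barrier? Does the new bond at C8 differ between the two saddle points? Does the breaking bond at the other side of the ring differ too? Where does each reaction end?

Energies need a convention: unless something else is named, an energy here is an electronic energy at ωB97M-V/def2-TZVP on geometries from B3LYP-D3(BJ)/def2-SVP in the gas phase and a barrier is counted from the reactant at its lowest located minimum. On the barrier itself, from the (methoxycarbonyl)methyl member to the 3-cyanophenyl member the barrier in electronic energy above the reactant at its lowest located minimum at ωB97M-V/def2-TZVP//B3LYP-D3(BJ)/def2-SVP in the gas phase goes up by 2.5 kcal/mol, from 30.1 kcal/mol to 32.6 kcal/mol.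

Where in the structures does that gap show? For the saddle points, by bond order is meant the Wiberg bond order in the IAO basis, by charge the IAO charge, at B3LYP-D3(BJ)/def2-SVP. The bond at the changed carbon comes up for inspection now: how long is C9-C8? In the calculation, C9-C8 at the transition state of the (methoxycarbonyl)methyl member, 2.10 Å, is shorter than that bond at the transition state of the 3-cyanophenyl member, 2.15 Å. And what of the breaking bond, across the ring? Here O7-C5 at the transition state of the (methoxycarbonyl)methyl member, 1.72 Å, is shorter than that bond at the transition state of the 3-cyanophenyl member, 1.76 Å.

Lengths compared across two members leave open how the two bonds stand within one member. For the ester-bearing chain, at the transition state of the (methoxycarbonyl)methyl member, C9-C8 and O7-C5 are about equally far along. Where does each saddle point lie along its path? The computed answer comes in two parts: the transition state of the (methoxycarbonyl)methyl member is early, and the transition state of the 3-cyanophenyl member is central.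

Has charge on the reacting atoms shifted between the members? On that count, the two members are about the same in the charge on C9, the charge on O7, the charge on C5 and the charge on C8, all at the transition state.

Then the end of the path, at the products: the reaction energy in electronic energy between the reactant and the product, each at its lowest located minimum at ωB97M-V/def2-TZVP//B3LYP-D3(BJ)/def2-SVP in the gas phase for the (methoxycarbonyl)methyl member, -26.0 kcal/mol, is lower than that for the 3-cyanophenyl member, -23.9 kcal/mol.

One check remains, on the method that produced the geometries. What do the barriers look like there? With that method, the barrier in electronic energy above the reactant at its lowest located minimum at B3LYP-D3(BJ)/def2-SVP in the gas phase for the (methoxycarbonyl)methyl member, 25.3 kcal/mol, is lower than that for the 3-cyanophenyl member, 28.3 kcal/mol.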